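Study notes, one step: `c1(/[CH:5]=[C:6](\[O:8][CH2:1][CH:7]=[CH2:4])c2nn3CCCCc3c2)ncccc1>>n1n2c(cc1[C:6]([C@H:5]([CH2:4][CH:7]=[CH2:1])c1ccccn1)=[O:8])CCCC2`.

At first sight the forecaster pictured a concerted shift that would turn the enol ether into a ketone.

In kind, the step is the Claisen rearrangement of an allyl enol ether.

Reading the drawing: in the reactant C5 and C6 share a double bond. C5 carries a pyridine ring, and C6 carries O8 and a pyrazole ring fused to a second ring of six atoms. O8 is bonded to C1, C1 to C7, and C7 is double-bonded to the terminal carbon C4. As drawn, C4-C5 forms and C1-O8 breaks. Beside those, C6-C5 becomes single and O8-C6 becomes a double bond, while C7-C1 becomes double and C4-C7 falls to a single bond.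

The forecaster reasoned from the unsubstituted parent system to this one. It reasoned that the ring on C6 should speed the step by stabilizing the emerging carbonyl. The forecaster judged the ring on C5 to have mixed effects. Conjugation with the vinyl group would be lost at some cost. The same ring should delocalize charge at C5 in the transition state and should favour a polarized structure. On balance the forecaster expected a barrier somewhat under the parent's.

The forecaster expected bond breaking to dominate the transition state. It thought C1-O8 would be strongly stretched, beyond the parent's value, because the substituents should stabilize dissociative character. C4-C5 should stay long, since the stabilized fragment would argue against a tighter approach.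

Now the calculation. Both energies and geometries were computed with a neural network potential named OrbMol v2. One convention for these notes: numbers mean gas-phase electronic energy, measured from the starting minimum.

The reactant faces a barrier of 23.6 kcal/mol, and the blind forecast of 25.5 kcal/mol for the barrier came out 1.9 kcal/mol too high. For the step as a whole the calculation gives a reaction energy that comes to -20.7 kcal/mol from start to end of the path. A single initial conformer lies behind the barrier.

Geometry next, with the breaking bond. The reactant has C1-O8 measuring 1.44 Å at the path's reactant end, and the saddle point has C1-O8 measuring 1.91 Å in the transition structure. The guess of 2.03 Å for C1-O8 came out 0.12 Å too long.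

GFN2-xTB provided the bond orders, of Wiberg's kind. The saddle point shows a bond order of 0.44 for C1-O8 in the transition structure, beside a bond order of 1.39 for C6-C5 and a bond order of 1.35 for O8-C6. On the allyl side it shows a bond order of 1.37 for C7-C1 and a bond order of 1.56 for C4-C7. The forming bond has a bond order of 0.29 for C4-C5.

Its distances remain. The product has C4-C5 measuring 1.55 Å at the product end, and the transition state has a C4-C5 distance of 2.27 Å at the saddle point. The guess of 2.30 Å for C4-C5 turned out 0.03 Å too long. The potential was fitted to ωB97M-V in def2-TZVPD. A fit to DFT on steps of this kind lowered the energy of the saddle point by three tenths of a kcal/mol.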